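The bonds at stake can be read from the drawn step: `FC(F)(F)[C:2](=[N+:6]=[N-:9])/[CH:4]=[N:8]/c1ccc(Cl)cc1>>FC(F)(F)[c:2]1[n:6][n:9][n:8](-c2ccc(Cl)cc2)[cH:4]1`. N8-N9 forms, and it is the one new bond of the step. It closes a five-membered ring made of C2, N6, N9, N8 and C4. No bond breaks outright in the drawing. N8-C4 and C2-N6 drop to single bonds, and C4-C2 gains double-bond character. N9 is the terminal nitrogen of the diazo unit, and N8 is the imine nitrogen that reaches it. The trifluoromethyl group stands on C2 on both sides of the arrow, and the chlorophenyl group stands on N8. The step drawn here, read from left to right, is a ring closure of an alpha-diazoimine to a 1,2,3-triazole.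

The saddle point and the minima on both sides were optimised at B3LYP-D3(BJ)/def2-SVP, and the account of this step starts from that level. Every other level here is a single point on those structures. Two questions are open. How high does the saddle point on the way to N8-N9 stand above the open-chain reactant? And how far does that number differ from level to level? Unless the sentence names something else, read every energy as electronic energy at B3LYP-D3(BJ)/def2-SVP in the gas phase and every barrier as measured from the reactant at its lowest located minimum.

Start with the shifts, and with the two levels that share a functional, M06-2X/6-311+G(d,p) and M06-2X/6-31G(d). For the first of these, in electronic energy in the gas phase, the change from B3LYP-D3(BJ)/def2-SVP to M06-2X/6-311+G(d,p)//B3LYP-D3(BJ)/def2-SVP raises the barrier, counted from the reactant at its lowest located minimum, by 4.0 kcal/mol. Keeping that functional and turning to the second basis set, in electronic energy in the gas phase, the change from B3LYP-D3(BJ)/def2-SVP to M06-2X/6-31G(d)//B3LYP-D3(BJ)/def2-SVP raises the barrier, counted from the reactant at its lowest located minimum, by 3.3 kcal/mol. The remaining level, PBE0-D3(BJ)/def2-SVP, brings another functional and returns to the basis set of the geometry's own level. For this last single point, in electronic energy in the gas phase, the change from B3LYP-D3(BJ)/def2-SVP to PBE0-D3(BJ)/def2-SVP//B3LYP-D3(BJ)/def2-SVP moves the barrier, counted from the reactant at its lowest located minimum, by 0.4 kcal/mol: the two values count as about the same.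

Now the barriers themselves, in the same order of levels. The starting value from the calculation is a barrier of 6.0 kcal/mol in electronic energy above the reactant at its lowest located minimum at B3LYP-D3(BJ)/def2-SVP in the gas phase. The first single point yields a barrier of 10.0 kcal/mol in electronic energy above the reactant at its lowest located minimum at M06-2X/6-311+G(d,p)//B3LYP-D3(BJ)/def2-SVP in the gas phase. The second yields a barrier of 9.3 kcal/mol in electronic energy above the reactant at its lowest located minimum at M06-2X/6-31G(d)//B3LYP-D3(BJ)/def2-SVP in the gas phase. The third yields a barrier of 6.4 kcal/mol in electronic energy above the reactant at its lowest located minimum at PBE0-D3(BJ)/def2-SVP//B3LYP-D3(BJ)/def2-SVP in the gas phase.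

What lies on the other side of the saddle point? The open chain of `[N-]=[N+]=C(/C=N/c1ccc(Cl)cc1)C(F)(F)F` has become the closed ring of `FC(F)(F)c1cn(-c2ccc(Cl)cc2)nn1`, and the same levels can be asked about these two minima. From the geometry's own level comes a reaction energy that comes to -19.4 kcal/mol in electronic energy between the reactant and the product, each at its lowest located minimum at B3LYP-D3(BJ)/def2-SVP in the gas phase. The first single point places the step at a reaction energy that comes to -21.9 kcal/mol in electronic energy between the reactant and the product, each at its lowest located minimum at M06-2X/6-311+G(d,p)//B3LYP-D3(BJ)/def2-SVP in the gas phase. The second has a reaction energy that comes to -24.1 kcal/mol in electronic energy between the reactant and the product, each at its lowest located minimum at M06-2X/6-31G(d)//B3LYP-D3(BJ)/def2-SVP in the gas phase. The third closes the account with a reaction energy that comes to -25.0 kcal/mol in electronic energy between the reactant and the product, each at its lowest located minimum at PBE0-D3(BJ)/def2-SVP//B3LYP-D3(BJ)/def2-SVP in the gas phase.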